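In `C[SiH:3](C)[CH2:8]/[CH:5]=[CH:4]/[N+](=O)[O-]>>C[SiH:3](C)[C@H:4]([N+](=O)[O-])[CH:5]=[CH2:8]`, the job is to make Si3-C4 and to break Si3-C8. As drawn, from left to right, this step is a 1,3-silyl shift of an allylsilane.

Start with the reactant. It is a small open-chain molecule with one silicon atom. Si3 carries two methyl groups, one hydrogen and the methylene carbon C8. C8 has two hydrogens of its own and is joined to C5, which bears one hydrogen. C5 is double-bonded to C4, and C4 bears one hydrogen and the nitro group, attached through its nitrogen. That nitrogen is drawn with a formal plus charge and one of its oxygens with a formal minus charge, and the molecule as a whole is neutral. The drawing puts C8 and the nitro nitrogen trans across the C5-C4 double bond.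

The three carbons C8, C5 and C4 make a chain, with silicon at one end and the nitro group at the other. The partner silicon has to pick up is C4, the carbon that holds the nitro group. The carbon chain has to change as well: C5-C4 drops to a single bond, and C8-C5 rises to a double bond. The two methyl groups and the hydrogen on Si3 stay where they are, and the nitro group stays on C4. Nothing is added and nothing is lost, which makes reactant and product isomers.

The product is `[CH2:8]=[CH:5][C@@H:4]([N+](=O)[O-])[SiH:3](C)C`. What is new in it is the Si3-C4 bond and a double bond at the end of the chain, with C8 as a methylene end. C4 now bears silicon, the nitro group, hydrogen and C5, four different substituents, and it is drawn as a stereocentre of one definite handedness.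

Both barriers count from the reactant at its lowest located minimum, at B3LYP-D3(BJ)/def2-SVP in the gas phase, with geometries and harmonic frequencies of that level; in this class one molecule passes through the saddle point. Vibrations keep half a quantum each even at absolute zero: the zero-point energy; its change on the way to the saddle point goes into the barrier. In electronic energy 42.8 kcal/mol, with zero-point energy 41.9 kcal/mol: this reaction's correction comes to -0.9 kcal/mol. Four in five of 145 counted reactions of the class show a correction from -1.3 kcal/mol to -0.9 kcal/mol, median -1.1 kcal/mol. For a further reaction of the class: its electronic barrier less 1.1 kcal/mol, margin 0.2 kcal/mol: enough in at least four of five counted reactions. For this reaction the median correction gives 41.7 kcal/mol, the computed barrier 41.9 kcal/mol: a gap of 0.2 kcal/mol, inside the margin.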